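`O=[C:7]=[CH:5]Br.CC(C)(C)[CH:2]=[O:4]`

Notes to self on bromoketene and pivalaldehyde: on the ketene a bromine sits on C5, right next to the central carbon C7, and on the aldehyde a tert-butyl group sits on the carbonyl carbon C2. The drawing to work from is `O=[C:7]=[CH:5]Br.CC(C)(C)[CH:2]=[O:4]>>CC(C)(C)[C@H:2]1[C@H:5](Br)[C:7](=O)[O:4]1`. The step drawn here, read from left to right, is a [2+2] cycloaddition of a ketene with a carbonyl compound to a beta-lactone. On the left, `O=[C:7]=[CH:5]Br` is the bromoketene, with C5-C7 drawn as a double bond. Its partner `CC(C)(C)[CH:2]=[O:4]` is the aldehyde, with C2-O4 drawn as a double bond. On the right stands one molecule, `CC(C)(C)[C@@H:2]1[O:4][C:7](=O)[C@H:5]1Br`, a brominated beta-lactone. It contains one four-membered ring. Two bonds are new on the product side. C5-C2 forms between the bromine-bearing ketene carbon and the aldehyde carbon. C7-O4 forms between the central ketene carbon and the aldehyde oxygen. Nothing is gone outright, but one bond of each double bond is: C5-C7 drops to a single bond, and C2-O4 drops to a single bond. C7 and O4 end up as the carbonyl carbon and the ring oxygen of the lactone link. Neither C2 nor C5 is a stereocentre on the left. On the right both are, and the drawing fixes a configuration at each. Throughout this class two molecules become one; a single level serves throughout, B3LYP-D3(BJ)/def2-SVP in the gas phase, for geometries and harmonic frequencies too; each reaction energy is the difference between the separate, relaxed molecules of the two sides: what the product side has, less what the reactant side has. This step's reaction energy: -36.4 kcal/mol in electronic energy, -31.7 kcal/mol with zero-point energy; the correction is +4.7 kcal/mol. Every vibration keeps some energy even at absolute zero, its zero-point energy; two molecules end as one, so free motion has turned into further vibrations, and the product side holds more zero-point energy. For the 22,029 computed steps of whatever class in which two molecules become one, the largest with 28 non-hydrogen atoms, around a median of +4.5 kcal/mol, four in five of the corrections lie from +3.4 kcal/mol to +5.6 kcal/mol; for a step whose class is not counted, that gives: electronic reaction energy plus 4.5 kcal/mol, margin 1.1 kcal/mol. That count is mostly of cycloadditions, though, and a whole class of any kind can lie outside its margin. For the 383 steps counted in this class alone the correction has a median of +4.8 kcal/mol and spans +4.2 kcal/mol to +5.2 kcal/mol in four cases of five; this step lies inside that range. On a further step of the class the estimate of the reaction energy with zero-point energy is its electronic reaction energy plus 4.8 kcal/mol, give or take 0.6 kcal/mol (how far that range reaches from its median); such a margin covers the correction alone and says nothing of how accurate either reaction energy is. This step by the coarser rule: -31.9 kcal/mol, against -31.7 kcal/mol from the calculation, a gap of 0.2 kcal/mol, inside that rule's margin of 1.1 kcal/mol. With the class known, -36.4 kcal/mol plus 4.8 kcal/mol comes to -31.6 kcal/mol, which leaves 0.1 kcal/mol to the computed -31.7 kcal/mol, inside the class's margin of 0.6 kcal/mol; the nearer estimate is the class's.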